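`C=[CH:3][CH2:9]/[N:7]=[N:2]/N`

The ring of atoms in which the bonds change has four members at the saddle point, C3, C9, N7 and N2, in the rearrangement `C=[CH:3][CH2:9]/[N:7]=[N:2]/N>>C=[CH:3][N:2](N)[N:7]=[CH2:9]`. In this step a carbon-nitrogen bond forms, a carbon-carbon bond breaks, a carbon-nitrogen single bond becomes a double bond and a nitrogen-nitrogen double bond becomes a single bond; the steps of its class, steps that start from one molecule, taken from a public data set and computed anew, all share this pattern of bonds between the same elements. The class takes in which changing bonds share an atom and leaves out all else in a structure; in size the members go up to 10 non-hydrogen atoms. The reactant is an open-chain triazene, a row of three nitrogen atoms with an allyl group at one end and an amino group at the other. The double bond of the row joins N2 to N7. N2 carries the amino group and has no hydrogen. N7 carries the allyl group through its methylene carbon C9 and has no hydrogen either. C9 has two hydrogens and is joined to C3. C3 has one hydrogen and a double bond to a terminal methylene carbon, which lies outside the four reacting atoms. Along the chain from C3 through C9 and N7 to N2, the two end atoms are three bonds apart. C3-N2 forms as the new bond between these ends, and C9-C3 breaks. C9-N7 rises to a double bond, and N2-N7 drops to a single bond. In the product, N2 bears a vinyl group through C3, beside the amino group and N7, and C9 is a methylene end on N7. Neither structure has a formal charge as drawn. One level throughout, B3LYP-D3(BJ)/def2-SVP, geometries and harmonic frequencies included; 298.15 K, an ideal gas at 1 atm; in this class one molecule passes through the saddle point; each barrier is taken from the minimum at the reactant end of the path. Zero-point energy, thermal enthalpy and entropy all change on the way up; the first two changes, and minus the temperature times the third, make the electronic barrier a free energy of activation. This step's barrier: 73.9 kcal/mol in electronic energy, 73.0 kcal/mol in free energy; the correction is -0.9 kcal/mol. -1.6 kcal/mol is the median correction over 31 of the class's steps, and -2.7 kcal/mol to -0.6 kcal/mol holds four in five of them; the step told here lies inside that range. An estimate for a further step of the class: its electronic barrier with 1.6 kcal/mol taken off, give or take 1.1 kcal/mol; at least four counted steps in five bear that out. What the median correction gives here, 72.3 kcal/mol, misses the computed 73.0 kcal/mol by 0.7 kcal/mol: inside the margin.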